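What does the transition state look like when this azide meets this alkyne, and how high is the barrier?

Let us begin with what the forecaster could see, and what it could not. It had the drawn structures and the list of bonds that change, along with the level and the medium. It could see no length, no bond order and no energy from the calculation. So we will read the drawing in the same way, and the step as drawn is `C[N:8]=[N+:1]=[N-:2].Clc1ccc(C[C:9]#[CH:6])cc1>>C[n:8]1[n:1][n:2][cH:6][c:9]1Cc1ccc(Cl)cc1`.

The step drawn here, read from left to right, is a 1,3-dipolar cycloaddition of an azide to an alkyne.

Partner A is `C[N:8]=[N+:1]=[N-:2]`, which bears N1, N2 and N8, and partner B is `[CH:6]#[C:9]Cc1ccc(Cl)cc1`, which bears C6 and C9.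

Look at the atoms in turn. N8 carries the methyl group, N2 is the open end of the azide, and N1 stands between them. C6 is the alkyne carbon that bears hydrogen, and C9 bears the chlorobenzyl group through its methylene. Two bonds form, N8-C9 and N2-C6, and they close a five-membered ring of N8, N1, N2, C6 and C9. The methyl group and the chlorobenzyl group sit on neighbouring ring atoms in the product.

From this drawing, the forecaster reasoned that the two groups standing side by side would push the barrier up a little. The chlorine on the distant aryl ring should have almost no influence on the reacting carbons. The forecaster mistook N2 for the more nucleophilic end, which in an azide is the substituted nitrogen, here N8. It reasoned that N2 would bond to the terminal carbon C6 and that this bond should be the shorter one. It expected N8-C9, at the internal carbon, to be the longer one. Both lengths should lie between a finished bond and a van der Waals contact. The forecaster concluded that the transition state would be central, midway between the reactants and the ring.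

Now let us turn to the calculated saddle point, which has a single imaginary frequency of 432i cm-1. The path runs in one stage.

Take the terminal carbon's bond to begin with. The optimised structure has N2-C6 at 2.11 Å at the transition state. The forecast of 2.15 Å for N2-C6 was 0.04 Å too long, which counts as a hit.

At the methyl-bearing end of the azide, the calculation has N8-C9 at 2.23 Å. The forecast of 2.30 Å for N8-C9 was 0.07 Å too long, which counts as a hit.

For comparison, the finished ring holds N2-C6 at 1.36 Å at the product end of the path and N8-C9 at 1.36 Å.

Lengths are one measure, and bond orders are another. Charges are IAO charges and bond orders are Wiberg bond orders in the IAO basis, at B3LYP-D3(BJ)/def2-SVP.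

With that settled, how far have the bonds come? The two new bonds show an N8-C9 bond order of 0.26 at the transition state and an N2-C6 bond order of 0.33. Inside the two partners, the calculation has an N8-N1 bond order of 1.48, an N1-N2 bond order of 2.08 and a C9-C6 bond order of 2.53. The two forming bonds have made 22% of their change in bond order on average. The blind forecast that the transition state would be central does not hold: this is an early transition state.

Now for the energies. What follows is electronic energy at ωB97M-V/def2-TZVP on geometries from B3LYP-D3(BJ)/def2-SVP in the gas phase, with each barrier counted from the separated molecules, wherever nothing else is named.

Across the whole step, the calculation has a reaction energy that comes to -76.7 kcal/mol in electronic energy between the separate, relaxed molecules of the two sides at ωB97M-V/def2-TZVP//B3LYP-D3(BJ)/def2-SVP in the gas phase.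

How is the cost of reaching the saddle point shared between the partners? The electronic distortion energy of partner B at B3LYP-D3(BJ)/def2-SVP in the gas phase, 8.3 kcal/mol, is smaller than that of partner A, 18.8 kcal/mol. The 18.8 kcal/mol of electronic energy to distort partner A, the 8.3 kcal/mol of electronic energy to distort partner B and the electronic interaction energy of -15.2 kcal/mol between them add up to the barrier of 11.9 kcal/mol in electronic energy above the separated molecules at B3LYP-D3(BJ)/def2-SVP in the gas phase.

You asked how high the barrier is, and the answer is a barrier that comes to 18.1 kcal/mol in electronic energy above the separated molecules at ωB97M-V/def2-TZVP//B3LYP-D3(BJ)/def2-SVP in the gas phase. The blind forecast of 26.0 kcal/mol for the barrier in electronic energy above the separated molecules at ωB97M-V/def2-TZVP//B3LYP-D3(BJ)/def2-SVP in the gas phase was 7.9 kcal/mol too high.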